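Start with the reactant, `[H]/N=[CH:4]\[CH:3](C)C/[CH:8]=[N:2]\O`. C3 carries a methyl group and is bonded to C4, the carbon of an imine group. A methylene group links C3 to C8, the carbon of an oxime group, and N2 on C8 bears the hydroxyl group. The product is `[H]/N=[CH:4]\[N:2](O)[CH:8]1C[CH:3]1C`. There C4 sits on N2, and C3, C8 and the methylene carbon make a three-membered ring.

Set side by side, the two structures say which bonds change. C3-C4 breaks, C3-C8 forms and C4-N2 forms. C8-N2 drops to a single bond.

From these structures one would expect a step that costs energy. The forecaster reasoned that breaking C3-C4 and building a three-membered ring would both be paid for. It thought that the oxime would lose its conjugation as well. It argued that the imine on C4 would help only a little. The forecaster reasoned that a product this costly should put the transition state late. The forecaster also reasoned that cleavage would come before any gain from the new bonds, and that C3-C4 would therefore change before C3-C8. It pictured cleavage and then closure through one transition state, and that picture should give a path in two stages.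

For the numbers that come now, the level is B3LYP-D3(BJ)/def2-SVP in the gas phase and the energies are given in electronic energy, unless something else is named; a barrier is counted from the minimum at the reactant end of the path. For the bonds, the bond orders are of Wiberg's kind, in the IAO basis.

The atoms to watch are C3, C4, C8 and N2. In the calculation, at 1% of the stretch of the path in which the bonds change the electronic energy at B3LYP-D3(BJ)/def2-SVP in the gas phase is 35.7 kcal/mol above the minimum at the reactant end of the path, with C3-C8 at 2.23 Å (bond order 0.03), C4-N2 at 2.38 Å (0.03), C3-C4 at 1.73 Å (0.89).

Where does the transition state lie? The transition state comes at 46% of the stretch of the path in which the bonds change. The blind forecast that the transition state would be late does not hold: judged by how far the bond changes have come at the transition state, 46% on average (under 40% early, over 60% late), the transition state is central; the per cent of the stretch says where it lies on the way, which is another measure.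

How high does that transition state stand? The calculation gives a barrier in electronic energy above the minimum at the reactant end of the path at ωB97M-V/def2-TZVP//B3LYP-D3(BJ)/def2-SVP in the gas phase that comes to 96.4 kcal/mol. Beside it stands a barrier in electronic energy above the minimum at the reactant end of the path at B3LYP-D3(BJ)/def2-SVP in the gas phase that comes to 93.6 kcal/mol. The blind forecast of 55.0 kcal/mol for the barrier in electronic energy above the minimum at the reactant end of the path at B3LYP-D3(BJ)/def2-SVP in the gas phase lies 38.6 kcal/mol under the calculated value.

Do the bonds change together or one after the other? C3-C4 reaches half of its change at 38% of the stretch of the path in which the bonds change. For the new bond at C3, C3-C8 reaches half of its change at 54% of that stretch. For the new bond at N2, C4-N2 reaches half of its change at 54% of that stretch. On the sequence, the blind forecast that C3-C4 would change before C3-C8 along the path has the numbers leaning for it: they put C3-C4 ahead, though not by enough on every measure for a firm call.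

As for the form of the path, the forecast that the path would run in two stages does not hold: the path has a single stage.

The bonds to look at here are C4-N2 and C3-C4. Then at 50% of the stretch of the path in which the bonds change the electronic energy at B3LYP-D3(BJ)/def2-SVP in the gas phase is 92.9 kcal/mol above the minimum at the reactant end of the path, with C3-C8 at 1.93 Å (bond order 0.39), C4-N2 at 1.86 Å (0.47), C3-C4 at 2.22 Å (0.27).

The point at 50% of that stretch is not the path's end: its energy stands 79.2 kcal/mol above the minimum at the product end of the path. The step carries a reaction energy in electronic energy between the minima at the two ends of the path at B3LYP-D3(BJ)/def2-SVP in the gas phase that comes to 13.7 kcal/mol.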